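The two reactions, hydrogen member and then 2-methoxyphenyl member: `C[SiH:4](C)[CH2:3][CH:8]=[O:6]>>C[SiH:4](C)[O:6][CH:8]=[CH2:3]` and `COc1ccccc1[C:8](=[O:6])[CH2:3][SiH:4](C)C>>COc1ccccc1[C:8]([O:6][SiH:4](C)C)=[CH2:3]`. Each of the two reactions drawn here, read from left to right, is a 1,3-shift of a silyl group from carbon to oxygen.

Same in both: a dimethylsilyl group sits on the methylene carbon C3, with silicon Si4 carrying two methyl groups and one hydrogen. C3 is bonded to the carbonyl carbon C8, and O6 is the carbonyl oxygen, giving the chain Si4, C3, C8, O6. The bond changes are also shared: Si4-O6 forms and Si4-C3 breaks. C3-C8 rises to a double bond and C8-O6 drops to a single bond. The two methyl groups and the hydrogen on silicon stay in place.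

The one group that differs is the one on C8. In the hydrogen member it is a hydrogen atom, and the reactant is an aldehyde. In the 2-methoxyphenyl member it is a benzene ring with a methoxy group on the ring carbon next to the point of attachment, and the reactant is an aryl ketone. This group stands directly on C8, and C8 is the neighbour of both C3 and O6, the two atoms that exchange the bond to silicon. C8 itself gains and loses no bond partner.

Both products are silyl enol ethers: O6 links Si4 to C8, C3 is a terminal methylene end on C8, and the group on C8 is carried over unchanged.

Every barrier below is computed at B3LYP-D3(BJ)/def2-SVP in the gas phase; both members' barriers are counted from the reactant at its lowest located minimum; both kinds of energy rest on the geometries computed at B3LYP-D3(BJ)/def2-SVP, and the harmonic frequencies are computed there too; which barrier is the lower is said only for gaps over 1.0 kcal/mol; for the free energies every molecule counts as an ideal gas at 1 atm and 298.15 K. In electronic energy the calculation gives 35.0 kcal/mol for the hydrogen member and 33.4 kcal/mol for the 2-methoxyphenyl member: the 2-methoxyphenyl member has the lower barrier, by 1.6 kcal/mol. The hydrogen member's barrier stands at 35.3 kcal/mol and the 2-methoxyphenyl member's at 32.3 kcal/mol in free energy, a gap of 3.0 kcal/mol with the 2-methoxyphenyl member as the lower. The change from electronic energy to free energy moves the hydrogen member's barrier by +0.3 kcal/mol and the 2-methoxyphenyl member's by -1.1 kcal/mol; taken as the 2-methoxyphenyl member's barrier less the hydrogen member's, the gap is -1.6 kcal/mol in electronic energy and -3.0 kcal/mol in free energy, a move of 1.4 kcal/mol. Among 196 counted pairs that 185 reactions of the class form, by size, the median move is 0.4 kcal/mol for a barrier and 0.5 kcal/mol for a gap, and eight gaps of ten move by 0.9 kcal/mol or less; counted over the 127 pairs whose gap is called in electronic energy: the same order in free energy in 105, the other order in none, too close to call in 22; this pair is one of those counted. Where a further pair of the class comes in, the gap in electronic energy carries over to free energy as it is, within 0.9 kcal/mol in eight cases of ten; a barrier by itself moves by 0.4 kcal/mol in the median, no further than a gap (0.5 kcal/mol); these numbers are on the change of the kind of energy alone, not on how true the harmonic treatment is. For this pair the gap's move is 1.4 kcal/mol: beyond the 0.9 kcal/mol that covers eight cases of ten; the 2-methoxyphenyl member has the lower barrier in electronic energy and in free energy alike: the order holds.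

How often such an estimate holds was counted on some computed cases of the class; for further cases it may hold less often.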